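`c1coc(/[N:9]=[CH:3]/[CH:7]=[CH:4]\[CH3:6])c1`

We have H6-C6 to break and H6-N9 to form in `c1coc(/[N:9]=[CH:3]/[CH:7]=[CH:4]\[CH3:6])c1>>c1coc([NH:9]/[CH:3]=[CH:7]\[CH:4]=[CH2:6])c1`. Let us read the chain between those two atoms slowly, one link at a time. C6 is the carbon of the methyl group, N9 is the imine nitrogen, and the five-membered ring stands on N9 on both sides of the arrow. As the drawing has it, C6-C4 rises to a double bond, C4-C7 drops to a single bond, C7-C3 rises to a double bond, and C3-N9 drops to a single bond.

As drawn, from left to right, this step is a [1,5] sigmatropic shift of hydrogen from a methyl group, cis to the imine carbon and facing the lone pair of nitrogen, to the nitrogen of a 1-azadiene, giving a dienamine.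

We locate the saddle point and the minima on both sides of it at B3LYP-D3(BJ)/def2-SVP. Those structures now stay on the board, and each further level is a single point on them. That leaves us with some open questions. How high is the saddle point at each level? What reaction energy goes with each barrier? And how far apart do the barriers lie from one level to the next?

Here the level is B3LYP-D3(BJ)/def2-SVP in the gas phase, energies are told in electronic energy and a barrier is measured from the reactant at its lowest located minimum, save where something else is named. The climb to the saddle point comes out as a 29.7 kcal/mol barrier above the reactant at its lowest located minimum, in electronic energy at B3LYP-D3(BJ)/def2-SVP in the gas phase. Holding those structures, the first single point yields a 29.7 kcal/mol barrier above the reactant at its lowest located minimum, in electronic energy at PBE0-D3(BJ)/def2-TZVP//B3LYP-D3(BJ)/def2-SVP in the gas phase. The second single point brings a 30.3 kcal/mol barrier above the reactant at its lowest located minimum, in electronic energy at ωB97X-D/def2-SVP//B3LYP-D3(BJ)/def2-SVP in the gas phase.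

Now we turn to the two minima themselves. For `C/C=C\C=N\c1ccco1` going to `C=C/C=C\Nc1ccco1`, the calculation has a 6.3 kcal/mol reaction energy between the reactant and the product, each at its lowest located minimum, in electronic energy at B3LYP-D3(BJ)/def2-SVP in the gas phase. Next on our list stands a 6.4 kcal/mol reaction energy between the reactant and the product, each at its lowest located minimum, in electronic energy at PBE0-D3(BJ)/def2-TZVP//B3LYP-D3(BJ)/def2-SVP in the gas phase. The last entry in this column is a 4.8 kcal/mol reaction energy between the reactant and the product, each at its lowest located minimum, in electronic energy at ωB97X-D/def2-SVP//B3LYP-D3(BJ)/def2-SVP in the gas phase.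

That brings us to the third question, and we take the levels in the same order as before. On the first comparison, from B3LYP-D3(BJ)/def2-SVP to PBE0-D3(BJ)/def2-TZVP//B3LYP-D3(BJ)/def2-SVP the barrier, counted from the reactant at its lowest located minimum, moves by 0.0 kcal/mol: the two values count as about the same; both barriers are in electronic energy in the gas phase. For the remaining single point, with B3LYP-D3(BJ)/def2-SVP as the reference, ωB97X-D/def2-SVP//B3LYP-D3(BJ)/def2-SVP moves the barrier, counted from the reactant at its lowest located minimum, by no more than 0.6 kcal/mol, in electronic energy in the gas phase: the two values count as about the same.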